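Let's begin with the bonds that have to be made and broken, and you can read them by their atom labels off this reaction: `C/[N:8]=[C:4](C)\[C:6](N)=[C:2](/C)N>>C[N:8]1[C:4](C)=[C:6](N)[C@:2]1(C)N`. Its class: steps of two public data sets, computed anew, in which bonds between the same elements form, break and change their order in the same pattern.

What do you have on the left? You have an open chain of four reacting atoms, running N8, C4, C6, C2. C4-N8 is drawn as a double bond, C6-C4 as a single bond and C6-C2 as a double bond. And what sits on that chain? N8 bears a methyl group, C4 bears a methyl group and C6 bears an amino group. C2, at the far end, bears a methyl group and an amino group. You will find no hydrogen directly on any of the four reacting atoms.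

Which atoms have to meet? The two ends of the chain, N8 and C2, which share no bond in the reactant. C2-N8 forms, and it is the one new bond of this step. Does anything break outright? No bond does; the other three bonds on your list stay in place and change their order. C4-N8 drops to a single bond, C6-C4 rises to a double bond, and C6-C2 drops to a single bond.

So what is new on the right? A ring of four atoms, closed by C2-N8, with its one double bond between C4 and C6. N8 now bears three single bonds, and C2 now bears four different partners: the methyl group, the amino group, N8 and C6. It is drawn as a stereocentre with one configuration.

Electronic energies in the gas phase, barriers from the minimum at the reactant end of the path; both levels on geometries from B3LYP-D3(BJ)/def2-SVP. Between M06-2X/def2-TZVP and ωB97M-V/def2-TZVP this step's barrier moves by -2.0 kcal/mol: from 45.4 kcal/mol to 43.4 kcal/mol. For that change the class's median is -1.6 kcal/mol over 261 steps computed alike; eight of ten lie between -2.2 kcal/mol and -1.2 kcal/mol; this step lies inside that span. For a next step of this class computed alike: add the class's median to the barrier at M06-2X/def2-TZVP and allow for 0.6 kcal/mol: in eight of ten or more of these steps the sum lay that near the barrier at ωB97M-V/def2-TZVP. For this step too the sum came within the allowance: 43.8 kcal/mol, 0.4 kcal/mol from its barrier at ωB97M-V/def2-TZVP; taken as it is, the barrier at M06-2X/def2-TZVP misses that at ωB97M-V/def2-TZVP by 2.0 kcal/mol; this step is itself among the 261 steps counted.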